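In `C[CH:5](C)[C@@:9](C)(N)[C:6](N)=O>>C[C:5](C)=[C:9](C)N.N[CH:6]=O` the quaternary carbon C9 bears a methyl group and an amino group, and its other two bonds go to the amide carbon C6 and to C5, the central carbon of an isopropyl group. What changes in this step is this: a carbon-hydrogen bond forms, a carbon-carbon bond breaks, a carbon-hydrogen bond breaks and a carbon-carbon single bond becomes a double bond; the class of this step holds steps that start from one molecule, taken from two public data sets and computed anew, that share one pattern of such changes with it. For the class it counts which bonds change and which of them share an atom, nothing else in the molecule; no member has more than 10 non-hydrogen atoms.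

What is the reactant? It is a single open-chain alpha-amino amide, with C9 as its one stereocentre. C6 carries the carbonyl oxygen and the amide nitrogen, and C5 carries two methyl groups and the hydrogen H5.

Which bonds are lost? Two bonds break, and both lie at the carbons next to C9 or at C9 itself. The C5-H5 bond breaks, which takes the hydrogen off the isopropyl carbon. The C9-C6 bond breaks, which separates the whole amide group from the rest of the skeleton.

Where does the hydrogen go? It goes to the amide carbon, where the C6-H5 bond forms. At the saddle point of the calculation, C5, H5, C6 and C9 make up a ring of four reacting atoms.

What is new in the products? C9-C5 rises to a double bond, which gives an enamine: C9 bears its methyl and amino groups, and C5 its two methyl groups. The new C6-H5 bond makes the second product formamide.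

Gas phase, electronic energies, barriers from the minimum at the reactant end of the path; the geometries come from B3LYP-D3(BJ)/def2-SVP. This step's barrier is 89.0 kcal/mol at B3LYP-D3(BJ)/def2-SVP and 91.0 kcal/mol at ωB97M-V/def2-TZVP: it moves by +2.0 kcal/mol. The 309 steps of its class computed alike show +2.7 kcal/mol in the median for that change, eight of ten between +0.1 kcal/mol and +5.4 kcal/mol: this step lies inside that span. The barrier at B3LYP-D3(BJ)/def2-SVP with the class's median added came within 2.7 kcal/mol of the barrier at ωB97M-V/def2-TZVP in eight of ten or more of these steps: allow for as much on a next step of the class. This step's own barriers, 89.0 kcal/mol at B3LYP-D3(BJ)/def2-SVP and 91.0 kcal/mol at ωB97M-V/def2-TZVP, differ by 2.0 kcal/mol; with the median added the sum reads 91.7 kcal/mol and misses by 0.7 kcal/mol: within the allowance. This step is one of the 309 steps counted.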